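Here is today's drawing, so keep your eye on the labels: `C[C:4](C)=[S+:8][O-:9].Brc1ccc([C:5]#[CH:3])cc1>>C[C:4]1(C)[S:8][O:9][C:5](c2ccc(Br)cc2)=[CH:3]1`. On first sight of these structures, the forecaster reasoned that C4 and O9 would be the two ends of a three-atom unit, with C3 and C5 as the two-atom partner. As drawn, from left to right, this step is a 1,3-dipolar cycloaddition of a sulfine (a thiocarbonyl oxide) to an alkyne. Partner A is `C[C:4](C)=[S+:8][O-:9]`, which bears C4, S8 and O9, and partner B is `[CH:3]#[C:5]c1ccc(Br)cc1`, which bears C3 and C5.

Read the drawing with me. What is bonded to what? C4 carries two methyl groups and a double bond to S8. S8 bears a formal positive charge, and O9, attached to it, a formal negative charge. On the other side, C3 is the terminal carbon of the triple bond, and C5 holds the bromophenyl ring. Which bonds must change? Two bonds form, C4-C3 and O9-C5, while C4-S8 drops to a single bond and C3-C5 drops to a double bond. As drawn, the product holds a ring of five atoms: C4, C3, C5, O9 and S8.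

What would somebody with only these structures say about the transition state? The forecaster reasoned that the carbon-carbon bond would be the more advanced of the two. It reasoned that the oxygen would close later. It expected the two methyl groups on C4 to hold C4-C3 somewhat longer than otherwise. The forecaster then guessed a length for each new bond.

How high should the barrier be? The forecaster thought both partners only weakly activated. It thought the alkyne pi system rigid and reluctant. It reasoned that two molecules joining into one would lose considerable translational and rotational freedom. The forecaster then guessed a number for the barrier. And the look of the transition state? The forecaster concluded that those lengths and a strongly exergonic outcome would place the transition state roughly midway in bond formation, and it judged that central.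

Now open the calculation and take the new bonds one at a time. Start with the carbon-carbon bond, where the optimised structure has C4-C3 at 2.04 Å at the transition state. The forecast of 2.25 Å for C4-C3 was 0.21 Å too long. Now the carbon-oxygen bond, where the same structure has O9-C5 at 2.53 Å. The forecast of 2.40 Å for O9-C5 was 0.13 Å too short, which counts as a hit. What do these bonds look like in the finished ring? The product carries C4-C3 at 1.51 Å at the product end of the path and O9-C5 at 1.37 Å.

How far have the bonds come, then? You need one definition here: by bond order is meant the Wiberg bond order in the IAO basis, by charge the IAO charge, at B3LYP-D3(BJ)/def2-SVP. The two new bonds show a bond order of 0.43 for C4-C3 at the transition state and a bond order of 0.18 for O9-C5. Among the bonds already present, the same structure has a bond order of 1.23 for C4-S8 and a bond order of 2.41 for C3-C5. Measured over the whole path, C4-C3 has made 43% of its change in bond order, and O9-C5 has made 17% of its change in bond order. The two forming bonds have made 30% of their change in bond order on average, and the blind forecast that the transition state would be central does not hold: the transition state is early. Does the path pause anywhere on the way? The path has a single stage. And how much charge has moved between the two molecules? Partner A has taken up 0.04 e of charge at the transition state, and partner B has given up 0.04 e of charge at the transition state.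

Now you need a yardstick for energy: energies are given in free energy (low modes after Grimme, 1 M) at ωB97X-D/def2-TZVP//B3LYP-D3(BJ)/def2-SVP in the gas phase, unless something else is named, and a barrier is counted from the separated molecules. What does it cost to bring each partner to its shape at the transition state? The electronic distortion energy of partner A at B3LYP-D3(BJ)/def2-SVP in the gas phase, 15.8 kcal/mol, is larger than that of partner B, 8.9 kcal/mol. Next comes an electronic interaction energy of -11.7 kcal/mol between the two distorted partners at the transition state at B3LYP-D3(BJ)/def2-SVP in the gas phase. The step as a whole comes with a reaction energy of -30.6 kcal/mol in free energy (low modes after Grimme, 1 M) between the separate, relaxed molecules of the two sides at ωB97X-D/def2-TZVP//B3LYP-D3(BJ)/def2-SVP in the gas phase. So how high is the climb? Keeping the structures of the saddle point and of the minima on both sides as B3LYP-D3(BJ)/def2-SVP gave them, the barrier in free energy (low modes after Grimme, 1 M) above the separated molecules in the gas phase is 24.9 kcal/mol at B3LYP-D3(BJ)/def2-SVP, 31.5 kcal/mol at B3LYP-D3(BJ)/def2-TZVP, 30.6 kcal/mol at PBE0-D3(BJ)/def2-TZVP, 30.6 kcal/mol at ωB97X-D/def2-SVP and 37.2 kcal/mol at ωB97X-D/def2-TZVP. The blind forecast of 29.0 kcal/mol for the barrier in free energy (low modes after Grimme, 1 M) above the separated molecules at ωB97X-D/def2-TZVP//B3LYP-D3(BJ)/def2-SVP in the gas phase was 8.2 kcal/mol too low.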